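The forecaster saw the structures of the two reacting molecules, the bonds that change, the level, the medium and the question asked; no number of the calculation lay before it. The reaction as drawn is `CC(=O)/[CH:2]=[N+:8](/C)[CH2-:7].COC(=O)[CH:6]=[CH2:5]>>COC(=O)[C@H:6]1[CH2:7][N:8](C)[C@H:2](C(C)=O)[CH2:5]1`. The step drawn here, read from left to right, is a 1,3-dipolar cycloaddition of an azomethine ylide to an alkene. Partner A is `[CH2-:7]/[N+:8](C)=[CH:2]\C(C)=O`, which bears C2, C7 and N8, and partner B is `[CH2:5]=[CH:6]C(=O)OC`, which bears C5 and C6.

Partner A carries a positive charge on N8 and a negative charge on the methylene carbon C7. N8 also bears a methyl group and is double-bonded to C2, and C2 bears the acetyl group. In partner B a double bond joins the terminal carbon C5 to C6, and C6 bears the ester group. Two bonds form, C2-C5 and C7-C6. C2 thus joins the terminal carbon of partner B, and C7 joins the carbon that bears the ester group. C5-C6 drops to a single bond, and so does C2-N8. The drawn product is a five-membered ring with one nitrogen atom.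

The forecaster reasoned that the negatively charged C7 would be best placed to begin bonding. It reasoned that the acetyl group should stabilise C2 and that C2 would form its bond later. Hence C7-C6 was expected to be noticeably shorter than C2-C5 at the saddle point. Partner A was thought to be highly reactive. The forecaster thought the frontier orbital gap between the partners would be small, so the free-energy barrier from their complex should be low. The forecaster also expected the entropic cost of organising the two partners to raise that barrier relative to the electronic one. The transition state was expected to be early, with both forming bonds long.

The calculation starts from the frontier orbitals, with the HOMO of partner A at -5.2 eV at B3LYP-D3(BJ)/def2-SVP and the LUMO of partner B at -1.4 eV at B3LYP-D3(BJ)/def2-SVP. The gap from the HOMO of partner B to the LUMO of partner A at B3LYP-D3(BJ)/def2-SVP, 6.4 eV, is larger than the gap from the HOMO of partner A to the LUMO of partner B at B3LYP-D3(BJ)/def2-SVP, 3.8 eV.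

The next question is the geometry of the saddle point. The optimised structure has C2-C5 at 2.25 Å at the transition state, and the forecast of 2.55 Å for C2-C5 was 0.30 Å too long. Across the other pair of reacting atoms it has C7-C6 at 2.40 Å. The forecast of 2.15 Å for C7-C6 was 0.25 Å too short. C2-C5 at the transition state, 2.25 Å, is shorter than C7-C6, 2.40 Å. The forecast that C7-C6 would lead, as the shorter of the two, does not hold. The finished ring has C2-C5 at 1.57 Å at the product end of the path and C7-C6 at 1.58 Å.

Lengths alone leave open how far the electrons have moved between the atoms, and bond orders speak to that. The charges are IAO charges and the bond orders are of Wiberg's kind, in the IAO basis, at B3LYP-D3(BJ)/def2-SVP. Along the path the bonds change in one stage. The saddle point carries a C2-C5 bond order of 0.35 at the transition state and a C7-C6 bond order of 0.26. Among the bonds already present in the partners, the calculation has a C5-C6 bond order of 1.51 and a C7-N8 bond order of 1.42. C2-C5 has made 33% of its change in bond order, and C7-C6 has made 25% of its change in bond order. On average the two forming bonds stand at 29% of their change in bond order, with a synchronicity of 0.86 at the transition state. The blind forecast that the transition state would be early holds: the saddle point is early.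

The energies remain. Unless something else is named, an energy here is a free energy (harmonic, 1 atm) at ωB97M-V/def2-TZVP on geometries from B3LYP-D3(BJ)/def2-SVP in the gas phase and a barrier is counted from the complex of the two partners. Bending the two partners into their saddle-point shapes has a price, and the electronic distortion energy of partner A at B3LYP-D3(BJ)/def2-SVP in the gas phase, 10.1 kcal/mol, is larger than that of partner B, 6.7 kcal/mol. Against that price stands an electronic interaction energy of -24.0 kcal/mol between the two distorted partners at the transition state at B3LYP-D3(BJ)/def2-SVP in the gas phase. Over the whole path from complex to ring, the calculation has a reaction energy of -39.6 kcal/mol in free energy (harmonic, 1 atm) between the minima at the two ends of the path at ωB97M-V/def2-TZVP//B3LYP-D3(BJ)/def2-SVP in the gas phase. The climb to the saddle point is a barrier that comes to 7.3 kcal/mol in free energy (harmonic, 1 atm) above the complex of the two partners at ωB97M-V/def2-TZVP//B3LYP-D3(BJ)/def2-SVP in the gas phase. The blind forecast of 12.0 kcal/mol for the barrier in free energy (harmonic, 1 atm) above the complex of the two partners at ωB97M-V/def2-TZVP//B3LYP-D3(BJ)/def2-SVP in the gas phase was 4.7 kcal/mol too high.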